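`C[N+:9](=[CH2:3])[CH-:10]/[C:4](C)=[C:1](/C1OCCO1)[CH3:6]`

Start with what sits around the atoms that react. The hydrogen H6 is on C6, a methyl carbon attached to C1. C1 also carries a ring with two oxygens, and it is double-bonded to C4, which holds a methyl group as well. C4 is joined to C10, the carbon drawn with the negative charge, and C10 is joined to N9, the nitrogen drawn with the positive charge. N9 bears a methyl group of its own and is double-bonded to the methylene carbon C3. The oxygen ring has five members and stays as drawn on both sides of the arrow.

The step as drawn runs `C[N+:9](=[CH2:3])[CH-:10]/[C:4](C)=[C:1](/C1OCCO1)[CH3:6]>>C[N:9]([CH3:3])/[CH:10]=[C:4](/C)[C:1](C1OCCO1)=[CH2:6]`.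

As drawn, from left to right, this step is a [1,6] shift of hydrogen from a methyl group, cis to the dipole on the far carbon of the vinyl group, to the methylene end of a vinyl azomethine ylide, giving an N-methyl-1-aminodiene.

Reading across the arrow, H6-C6 breaks and the new bond H6-C3 forms. C6-C1 rises to a double bond, C1-C4 drops to a single bond, C4-C10 rises to a double bond and N9-C3 drops to a single bond, all in the same step.

How high is the climb to the saddle point? From which starting point is it counted, and what happens to the number when the method changes? Where does the step end up in energy?

To put numbers on these questions, note that energies are given in electronic energy at ωB97M-V/def2-TZVP//B3LYP-D3(BJ)/def2-SVP in the gas phase and a barrier is counted from the reactant at its lowest located minimum, unless something else is named. For this hydrogen shift the calculation finds a barrier that comes to 7.6 kcal/mol above the reactant at its lowest located minimum, in electronic energy at ωB97M-V/def2-TZVP//B3LYP-D3(BJ)/def2-SVP in the gas phase.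

The path itself starts from a minimum of its own, and that is a second place to count from. Counted from there, the same saddle point carries a barrier that comes to 5.5 kcal/mol above the minimum at the reactant end of the path, in electronic energy at ωB97M-V/def2-TZVP//B3LYP-D3(BJ)/def2-SVP in the gas phase.

Now the method. Level after level on the same structures (the saddle point and the minima on both sides, from B3LYP-D3(BJ)/def2-SVP), the barrier in electronic energy above the reactant at its lowest located minimum in the gas phase reads 3.7 kcal/mol at B3LYP-D3(BJ)/def2-SVP, 6.9 kcal/mol at M06-2X/6-311+G(d,p), 4.9 kcal/mol at M06-2X/6-31G(d), 4.1 kcal/mol at ωB97X-D/def2-SVP and 7.6 kcal/mol at ωB97M-V/def2-TZVP.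

Each of these can be set against the level that produced the geometries. On that footing, with B3LYP-D3(BJ)/def2-SVP as the reference, M06-2X/6-311+G(d,p)//B3LYP-D3(BJ)/def2-SVP gives a barrier, counted from the reactant at its lowest located minimum, that is 3.2 kcal/mol higher, in electronic energy in the gas phase. Likewise, with B3LYP-D3(BJ)/def2-SVP as the reference, M06-2X/6-31G(d)//B3LYP-D3(BJ)/def2-SVP gives a barrier, counted from the reactant at its lowest located minimum, that is 1.2 kcal/mol higher, in electronic energy in the gas phase. For the third comparison, with B3LYP-D3(BJ)/def2-SVP as the reference, ωB97X-D/def2-SVP//B3LYP-D3(BJ)/def2-SVP moves the barrier, counted from the reactant at its lowest located minimum, by no more than 0.4 kcal/mol, in electronic energy in the gas phase: the two values count as about the same.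

The step ends with a -26.9 kcal/mol reaction energy between the minima at the two ends of the path, in electronic energy at ωB97M-V/def2-TZVP//B3LYP-D3(BJ)/def2-SVP in the gas phase. The same step shows a -23.4 kcal/mol reaction energy between the minima at the two ends of the path, in electronic energy at B3LYP-D3(BJ)/def2-SVP in the gas phase.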